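Bonds first, as a note to self. The step as drawn: `C[C-:5]([CH:1]=[CH2:7])[N+:8]#[C:4]c1ccccc1>>C[C:5]1=[CH:1][CH2:7][C:4](c2ccccc2)=[N:8]1`. C4-C7 is the one new bond, and no bond breaks. C1-C7 drops to a single bond, C4-N8 drops from a triple to a double bond, and C5-C1 rises to a double bond. C5 carries the methyl group and the formal negative charge, N8 carries the formal positive charge, C4 carries the phenyl group, and C7 is the methylene end of the vinyl group. The product `CC1=CCC(c2ccccc2)=N1` is neutral and holds a five-membered ring with one nitrogen in it.

The step drawn here, read from left to right, is a 1,5-electrocyclisation of a C-vinyl nitrile ylide.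

Now the open questions. How high is the barrier of this step? Which kind of energy is being quoted, and from which point does the count start?

Unless something else is named, an energy here is an electronic energy at ωB97M-V/def2-TZVP on geometries from B3LYP-D3(BJ)/def2-SVP in the gas phase and a barrier is counted from the reactant at its lowest located minimum. On that convention, the saddle point stands at a 9.2 kcal/mol barrier at ωB97M-V/def2-TZVP//B3LYP-D3(BJ)/def2-SVP in the gas phase, in electronic energy, above the reactant at its lowest located minimum.

Next, go through the kinds of energy in turn. Zero-point energy is the vibrational energy a molecule keeps even in its lowest vibrational state. Counting it in, the climb comes out as an 8.6 kcal/mol barrier at ωB97M-V/def2-TZVP//B3LYP-D3(BJ)/def2-SVP in the gas phase, in electronic energy with zero-point energy, above the reactant at its lowest located minimum. Enthalpy is the next entry, with an 8.1 kcal/mol barrier at ωB97M-V/def2-TZVP//B3LYP-D3(BJ)/def2-SVP in the gas phase, in enthalpy, above the reactant at its lowest located minimum. The barrier, counted from the reactant at its lowest located minimum, falls by 1.1 kcal/mol when enthalpy takes the place of electronic energy at B3LYP-D3(BJ)/def2-SVP in the gas phase. For free energy, the harmonic treatment gives a 9.9 kcal/mol barrier at ωB97M-V/def2-TZVP//B3LYP-D3(BJ)/def2-SVP in the gas phase, in free energy (harmonic, 1 atm), above the reactant at its lowest located minimum. The barrier, counted from the reactant at its lowest located minimum, moves by 0.7 kcal/mol when free energy (harmonic, 1 atm) takes the place of electronic energy at B3LYP-D3(BJ)/def2-SVP in the gas phase: the two values count as about the same. Treating the low modes after Grimme brings a 9.4 kcal/mol barrier at ωB97M-V/def2-TZVP//B3LYP-D3(BJ)/def2-SVP in the gas phase, in free energy (low modes after Grimme, 1 atm), above the reactant at its lowest located minimum. Then the standard state: the harmonic treatment has a 9.9 kcal/mol barrier at ωB97M-V/def2-TZVP//B3LYP-D3(BJ)/def2-SVP in the gas phase, in free energy (harmonic, 1 M), above the reactant at its lowest located minimum, and the Grimme treatment has a 9.4 kcal/mol barrier at ωB97M-V/def2-TZVP//B3LYP-D3(BJ)/def2-SVP in the gas phase, in free energy (low modes after Grimme, 1 M), above the reactant at its lowest located minimum.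

Where does the count start? One molecule goes in, so there are no partners to separate. The minimum at the reactant end of the path is a starting point of its own, and the calculation has an 8.3 kcal/mol barrier at ωB97M-V/def2-TZVP//B3LYP-D3(BJ)/def2-SVP in the gas phase, in electronic energy, above the minimum at the reactant end of the path.

Last, where the step leads. The step has a reaction energy of -53.2 kcal/mol at ωB97M-V/def2-TZVP//B3LYP-D3(BJ)/def2-SVP in the gas phase, in electronic energy, between the minima at the two ends of the path. The step also shows a reaction energy of -45.3 kcal/mol at B3LYP-D3(BJ)/def2-SVP in the gas phase, in electronic energy, between the minima at the two ends of the path.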